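Take the bonds that have to be made and broken in this step, and read them off the labels: `N#Cc1cccc(-c2ccc(-[c:7]3[n:3][s:2][c:5](=O)[o:1]3)o2)c1>>N#Cc1cccc(-c2ccc([C:7]#[N+:3][S-:2])o2)c1.O=[C:5]=[O:1]`.

The step drawn here, read from left to right, is a loss of carbon dioxide from a 1,3,4-oxathiazol-2-one to a nitrile sulfide.

Which bonds go? You have two to cut, C7-O1 and S2-C5. Which bonds are new? Look for a pair of atoms joined on the right and apart on the left, and you find none: each bond on the product side links atoms that are already neighbours in the reactant.

Now the molecules. The reactant is built on a five-membered ring of two carbons, one nitrogen, one oxygen and one sulfur. Walk round it with me: C7 is bonded to N3, N3 to S2, S2 to C5, C5 to O1, and O1 back to C7. What sits at C5? A carbonyl oxygen, outside the ring. What sits at C7? A furan ring, joined through a carbon next to the furan oxygen. The other carbon next to that oxygen carries a benzene ring, and on the benzene ring a cyano group stands meta to the furan.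

What do you have on the right? Two molecules. One is the nitrile sulfide: C7 carries the furan ring and a triple bond to N3, and N3 carries S2, which ends the chain. N3 is drawn with a formal positive charge, S2 with a formal negative one. The other is carbon dioxide, where C5 holds O1 and the former carbonyl oxygen, and C5-O1 rises to a double bond.

The comparison is of electronic energies in the gas phase; the geometries come from B3LYP-D3(BJ)/def2-SVP and stay the same at both levels; each reaction energy is taken between the separate, relaxed molecules of the two sides. For this step the calculation gives a reaction energy of 17.5 kcal/mol at M06-2X/def2-TZVP and of 22.2 kcal/mol at ωB97M-V/def2-TZVP; the shift is +4.7 kcal/mol. Within the class, over 261 counted steps, the shift has its median at +4.7 kcal/mol; +4.4 kcal/mol to +5.0 kcal/mol holds eight of ten; among those counted, this step lies inside that span. Given a further step of the class, the class's rule gives its reaction energy at ωB97M-V/def2-TZVP as the one at M06-2X/def2-TZVP plus 4.7 kcal/mol, usually to within 0.3 kcal/mol, as far as that span reaches from the median; what the margin covers is the shift's spread among the counted steps, not the error of either level. Worked on this step, 17.5 kcal/mol plus 4.7 kcal/mol makes 22.2 kcal/mol: the value at ωB97M-V/def2-TZVP, to the tenth.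

How often such an estimate holds was counted on some computed cases of the class; for further cases it may hold less often.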